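`[H]/[N:7]=[O+:2]/[CH2-:3].[H]/N=[CH:8]/C`

Let us put the bonds on the board. C3-C8 forms, N7-H8 forms, and C8-H8 breaks. The two molecules are `[H]/[N:7]=[O+:2]/[CH2-:3]` and `[H]/N=[CH:8]/C`, and what comes out is `[H]/N=[C:8](/C)[CH2:3][O:2][NH2:7]`.

We read the drawing. In `[H]/[N:7]=[O+:2]/[CH2-:3]` the oxygen O2 bears a formal positive charge and sits between N7 and the methylene carbon C3, which bears the formal negative charge. In `[H]/N=[CH:8]/C` the carbon C8 holds a methyl group, a double bond to nitrogen, and the hydrogen H8. That hydrogen ends on N7, while C3 takes its place on C8. We count the reacting atoms: C3, O2, N7, H8, C8. At the saddle point they form a ring of five atoms.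

The saddle point and the minima on both sides of it were optimised at B3LYP-D3(BJ)/def2-SVP in the gas phase; we keep those geometries and ask each further level for an energy on them. So what do we want to know? How high is the barrier, and how much does the number move when we change the level?

We fix our convention: unless something else is named, an energy here is an electronic energy at B3LYP-D3(BJ)/def2-SVP in the gas phase, and a barrier is counted from the separated molecules.

We take the shifts one level at a time, starting with the level nearest in name to the geometry's own. The calculation says that going from B3LYP-D3(BJ)/def2-SVP to B3LYP/def2-SVP//B3LYP-D3(BJ)/def2-SVP, in electronic energy in the gas phase, raises the barrier, counted from the separated molecules, by 4.7 kcal/mol. Next on the board, the calculation finds that going from B3LYP-D3(BJ)/def2-SVP to M06-2X/def2-TZVP//B3LYP-D3(BJ)/def2-SVP, in electronic energy in the gas phase, raises the barrier, counted from the separated molecules, by 3.6 kcal/mol. For the remaining level it finds that going from B3LYP-D3(BJ)/def2-SVP to ωB97M-V/def2-TZVP//B3LYP-D3(BJ)/def2-SVP, in electronic energy in the gas phase, raises the barrier, counted from the separated molecules, by 3.1 kcal/mol.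

Now the barriers themselves, written in a column. For the geometry's own level the calculation gives an 8.5 kcal/mol barrier in electronic energy above the separated molecules at B3LYP-D3(BJ)/def2-SVP in the gas phase. Below it we write a 13.2 kcal/mol barrier in electronic energy above the separated molecules at B3LYP/def2-SVP//B3LYP-D3(BJ)/def2-SVP in the gas phase. Then the calculation gives a 12.1 kcal/mol barrier in electronic energy above the separated molecules at M06-2X/def2-TZVP//B3LYP-D3(BJ)/def2-SVP in the gas phase. The bottom line of the column, again from the calculation, is an 11.6 kcal/mol barrier in electronic energy above the separated molecules at ωB97M-V/def2-TZVP//B3LYP-D3(BJ)/def2-SVP in the gas phase.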